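Let us begin with the ring of six reacting atoms at the saddle point of `CS(=O)(=O)[C:6]([CH:2]=[CH2:5])=[CH2:7].Fc1cc(F)cc([CH:8]=[O:4])c1>>CS(=O)(=O)[C:6]1=[CH:2][CH2:5][O:4][C@H:8](c2cc(F)cc(F)c2)[CH2:7]1`: it runs from C7 through C6, C2, C5 and O4 to C8 and closes back on C7.

As drawn, from left to right, this step is a hetero-Diels-Alder reaction of a diene with a heterodienophile.

Now we read the drawing. The methylsulfonyl group stands on C6, and the difluorophenyl ring stands on C8. C7 is the methylene end on C6, C5 is the methylene end on C2, and C8 is the aldehyde carbon that carries O4. Two bonds form: C7-C8 and C5-O4. As drawn, C6-C2 rises to a double bond, C7-C6 drops to a single bond, C2-C5 drops to a single bond, and C8-O4 drops to a single bond. The shape at the saddle point is exo.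

The saddle point and the minima on both sides are optimised at B3LYP-D3(BJ)/def2-SVP, and each other level we meet is a single point on those geometries. So what is open? How high does the saddle point stand above the two molecules at the geometry's own level? What is the energy of the step from one side to the other? And how far do these numbers differ from level to level?

What follows is electronic energy at B3LYP-D3(BJ)/def2-SVP in the gas phase, with each barrier counted from the separated molecules, wherever nothing else is named.

For the climb to the saddle point, the calculation gives a barrier of 20.0 kcal/mol at B3LYP-D3(BJ)/def2-SVP in the gas phase, in electronic energy, above the separated molecules. For the step as a whole, we have a -26.9 kcal/mol reaction energy at B3LYP-D3(BJ)/def2-SVP in the gas phase, in electronic energy, between the separate, relaxed molecules of the two sides.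

We take the other levels as their names suggest: one functional after another on the basis set we started with, then a second basis set.

We start with PBE0-D3(BJ)/def2-SVP. What does the saddle point cost here? Its single point has a barrier of 17.9 kcal/mol at PBE0-D3(BJ)/def2-SVP//B3LYP-D3(BJ)/def2-SVP in the gas phase, in electronic energy, above the separated molecules. With B3LYP-D3(BJ)/def2-SVP as the reference, PBE0-D3(BJ)/def2-SVP//B3LYP-D3(BJ)/def2-SVP gives a barrier, counted from the separated molecules, that is 2.1 kcal/mol lower, in electronic energy in the gas phase. Across the whole step we write down a -36.2 kcal/mol reaction energy at PBE0-D3(BJ)/def2-SVP//B3LYP-D3(BJ)/def2-SVP in the gas phase, in electronic energy, between the separate, relaxed molecules of the two sides.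

Next on the board comes ωB97X-D/def2-SVP, a new functional on the original basis set. Here we note a barrier of 23.8 kcal/mol at ωB97X-D/def2-SVP//B3LYP-D3(BJ)/def2-SVP in the gas phase, in electronic energy, above the separated molecules. With B3LYP-D3(BJ)/def2-SVP as the reference, ωB97X-D/def2-SVP//B3LYP-D3(BJ)/def2-SVP gives a barrier, counted from the separated molecules, that is 3.8 kcal/mol higher, in electronic energy in the gas phase. The two sides of the step stand apart by a -33.4 kcal/mol reaction energy at ωB97X-D/def2-SVP//B3LYP-D3(BJ)/def2-SVP in the gas phase, in electronic energy, between the separate, relaxed molecules of the two sides.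

Now we keep that functional and turn to the second basis set, ωB97X-D/6-311+G(d,p). The saddle point now comes out with a barrier of 24.8 kcal/mol at ωB97X-D/6-311+G(d,p)//B3LYP-D3(BJ)/def2-SVP in the gas phase, in electronic energy, above the separated molecules. For the step as a whole, we write a -29.0 kcal/mol reaction energy at ωB97X-D/6-311+G(d,p)//B3LYP-D3(BJ)/def2-SVP in the gas phase, in electronic energy, between the separate, relaxed molecules of the two sides. With B3LYP-D3(BJ)/def2-SVP as the reference, ωB97X-D/6-311+G(d,p)//B3LYP-D3(BJ)/def2-SVP gives a barrier, counted from the separated molecules, that is 4.8 kcal/mol higher, in electronic energy in the gas phase.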